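The bonds to be made and broken are read from the reaction as drawn: `C/[CH:3]=[CH:8]/[CH:1]=[CH:4]\[C:5](C1CC1)=[C:9]=O>>C[C@@H:3]1[CH:8]=[CH:1][CH:4]=[C:5](C2CC2)[C:9]1=O`. The step drawn here, read from left to right, is a six-electron ring closure of a dienylketene to a cyclohexa-2,4-dienone. One bond forms, C9-C3, and none breaks outright; the other changes are changes of drawn bond order. The reactant is an open chain of carbons that ends in a ketene. C3 carries a methyl group and a hydrogen and is double-bonded to C8, which is singly bonded to C1. C1 is double-bonded to C4, and that double bond is drawn cis, with C8 and C5 on the same side. C4 is singly bonded to C5, which bears a cyclopropyl group and is double-bonded to C9, the carbon that carries the oxygen. C9-C3 joins the two ends of the chain. C8-C3 drops to a single bond, C1-C8 rises to a double bond, C4-C1 drops to a single bond, C5-C4 rises to a double bond, and C9-C5 drops to a single bond. The product has a new ring of six carbons, in which C9 is a ketone carbon and C3 is a saturated carbon bearing the methyl group and one hydrogen. Both barriers are electronic energies in the gas phase, counted from the reactant at its lowest located minimum, on geometries from B3LYP-D3(BJ)/def2-SVP. At B3LYP-D3(BJ)/def2-SVP this step's barrier is 9.1 kcal/mol, at B3LYP-D3(BJ)/def2-TZVP 10.7 kcal/mol: a move by +1.6 kcal/mol. Among the 115 steps of its class computed alike the median move is +1.3 kcal/mol; between +0.9 kcal/mol and +1.8 kcal/mol lie eight of ten: this step lies inside that span. The barrier at B3LYP-D3(BJ)/def2-TZVP of a next step computed alike is estimated by its barrier at B3LYP-D3(BJ)/def2-SVP with the class's median added, give or take 0.5 kcal/mol: it held in eight of ten or more of these steps. If nothing is added, this step's barrier at B3LYP-D3(BJ)/def2-SVP is 1.6 kcal/mol off the one at B3LYP-D3(BJ)/def2-TZVP; the sum with the median, 10.4 kcal/mol, is 0.3 kcal/mol off, within the allowance. The 115 steps counted include this step.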